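`Br[c:4]1o[cH:1][cH:7][cH:8]1.C[N:3]=[O:6]`

Six atoms carry the whole change: C4, C8, C7 and C1 of the bromofuran `Brc1ccco1`, and N3 and O6 of the nitroso compound `CN=O`. At the saddle point these reacting atoms form a ring of six, in the exo arrangement. Written with its labels, the step is `Br[c:4]1o[cH:1][cH:7][cH:8]1.C[N:3]=[O:6]>>C[N:3]1[C@:4]2(Br)O[C@@H:1]([CH:7]=[CH:8]2)[O:6]1`.

What do the drawn structures ask of each bond? C4, the carbon that bears bromine, is joined to nitrogen: C4-N3 forms. C1, the other carbon next to the ring oxygen, is joined to O6: C1-O6 forms. Inside the furan, C4-C8 drops to a single bond, C7-C1 drops to a single bond, and C8-C7 rises to a double bond. N3-O6 drops to a single bond. The product `C[N:3]1[O:6][C@@H:1]2[CH:7]=[CH:8][C@@:4]1(Br)O2` keeps the furan oxygen as a bridge between C4 and C1.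

How high is the barrier of this step, and how does the number depend on the level that is named with it? The saddle point and the minima on both sides were optimised at one level, and every other level is a single point on those structures. As a convention for what comes next, the level is B3LYP-D3(BJ)/def2-SVP in the gas phase and the energies are given in electronic energy, unless something else is named; a barrier is counted from the separated molecules.

What happens to the barrier when the dispersion-corrected level is exchanged for the plain one with the same basis set? In the calculation, going from B3LYP-D3(BJ)/def2-SVP to B3LYP/def2-SVP//B3LYP-D3(BJ)/def2-SVP, in electronic energy in the gas phase, raises the barrier, counted from the separated molecules, by 6.7 kcal/mol.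

What does the other basis set do? Here going from B3LYP-D3(BJ)/def2-SVP to B3LYP-D3(BJ)/6-31G(d)//B3LYP-D3(BJ)/def2-SVP, in electronic energy in the gas phase, moves the barrier, counted from the separated molecules, by 0.7 kcal/mol, which counts as about the same.

Two further levels remain. For one of them, going from B3LYP-D3(BJ)/def2-SVP to PBE0-D3(BJ)/def2-TZVP//B3LYP-D3(BJ)/def2-SVP, in electronic energy in the gas phase, raises the barrier, counted from the separated molecules, by 1.2 kcal/mol. For the other, going from B3LYP-D3(BJ)/def2-SVP to ωB97X-D/def2-SVP//B3LYP-D3(BJ)/def2-SVP, in electronic energy in the gas phase, raises the barrier, counted from the separated molecules, by 4.6 kcal/mol.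

Which barriers stand behind these shifts? Computed in the same order of levels, with the saddle point and the minima on both sides kept as optimised at B3LYP-D3(BJ)/def2-SVP, the barrier in electronic energy above the separated molecules in the gas phase comes to 17.0 kcal/mol at B3LYP-D3(BJ)/def2-SVP, 23.7 kcal/mol at B3LYP/def2-SVP, 16.3 kcal/mol at B3LYP-D3(BJ)/6-31G(d), 18.2 kcal/mol at PBE0-D3(BJ)/def2-TZVP and 21.6 kcal/mol at ωB97X-D/def2-SVP.

On which side of the step does the energy lie, as counted at the geometry's own level? The optimised structures yield a reaction energy of -3.5 kcal/mol in electronic energy between the separate, relaxed molecules of the two sides at B3LYP-D3(BJ)/def2-SVP in the gas phase. The plain level has a reaction energy of 3.1 kcal/mol in electronic energy between the separate, relaxed molecules of the two sides at B3LYP/def2-SVP//B3LYP-D3(BJ)/def2-SVP in the gas phase. With the other basis set comes a reaction energy of -5.5 kcal/mol in electronic energy between the separate, relaxed molecules of the two sides at B3LYP-D3(BJ)/6-31G(d)//B3LYP-D3(BJ)/def2-SVP in the gas phase. Next stands a reaction energy of -7.4 kcal/mol in electronic energy between the separate, relaxed molecules of the two sides at PBE0-D3(BJ)/def2-TZVP//B3LYP-D3(BJ)/def2-SVP in the gas phase. The remaining level has a reaction energy of -6.0 kcal/mol in electronic energy between the separate, relaxed molecules of the two sides at ωB97X-D/def2-SVP//B3LYP-D3(BJ)/def2-SVP in the gas phase.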